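`C=CC[N+:8](=[CH2:4])[O-:2].C1C[CH:9]=[CH:3]1`

The ring to watch holds five reacting atoms at the saddle point, N8, C4, C3, C9 and O2, in the reaction `C=CC[N+:8](=[CH2:4])[O-:2].C1C[CH:9]=[CH:3]1>>C=CC[N:8]1[CH2:4][C@@H:3]2CC[C@@H:9]2[O:2]1`. As drawn, from left to right, this step is a 1,3-dipolar cycloaddition of a nitrone to an alkene.

On the left stands `C=CC[N+:8](=[CH2:4])[O-:2]`, with C4 as a methylene end doubly bonded to N8, a positive charge on N8 and a negative charge on O2. N8 also carries a three-carbon chain ending in a double bond, and that chain comes through the drawing untouched. The partner, `[CH:9]1=[CH:3]CC1`, is a four-membered ring, with C3 and C9 as the two carbons of its double bond. Two bonds form: C4-C3 and O2-C9. C4-N8 drops to a single bond, and C3-C9 drops to a single bond too. The product, `C=CC[N:8]1[CH2:4][C@@H:3]2CC[C@@H:9]2[O:2]1`, has a five-membered ring with N8 and O2 side by side, fused to the four-membered ring at C3 and C9. The saddle point is the exo one: the rest of the alkene's ring, the ring that holds C3 and C9, points away from N8.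

The saddle point and the minima on both sides were optimised at B3LYP-D3(BJ)/def2-SVP. The levels B3LYP-D3(BJ)/6-31G(d) and M06-2X/6-31G(d) are single points on those geometries. For anyone planning this reaction, two questions are open. How high is the barrier, and how much does that number depend on the level chosen?

The setting, unless another is named: electronic energy, B3LYP-D3(BJ)/def2-SVP, the gas phase, with a barrier measured from the separated molecules. Start by keeping the functional and swapping the basis set. Going from B3LYP-D3(BJ)/def2-SVP to B3LYP-D3(BJ)/6-31G(d)//B3LYP-D3(BJ)/def2-SVP, in electronic energy in the gas phase, moves the barrier, counted from the separated molecules, by 0.1 kcal/mol: the two values count as about the same. The remaining level brings the other shift. Going from B3LYP-D3(BJ)/def2-SVP to M06-2X/6-31G(d)//B3LYP-D3(BJ)/def2-SVP, in electronic energy in the gas phase, raises the barrier, counted from the separated molecules, by 1.8 kcal/mol.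

Now for the barriers themselves. On the geometries optimised at B3LYP-D3(BJ)/def2-SVP, the saddle point's and those of the minima on both sides, the barrier in electronic energy above the separated molecules in the gas phase comes to 5.1 kcal/mol at B3LYP-D3(BJ)/def2-SVP, 5.0 kcal/mol at B3LYP-D3(BJ)/6-31G(d) and 6.9 kcal/mol at M06-2X/6-31G(d).

That leaves the energy of the whole step, from the two starting molecules to the fused product. The geometry's own level gives this step a -41.6 kcal/mol reaction energy in electronic energy between the separate, relaxed molecules of the two sides at B3LYP-D3(BJ)/def2-SVP in the gas phase. The same two ends carry a -42.8 kcal/mol reaction energy in electronic energy between the separate, relaxed molecules of the two sides at B3LYP-D3(BJ)/6-31G(d)//B3LYP-D3(BJ)/def2-SVP in the gas phase. The last level assigns them a -50.2 kcal/mol reaction energy in electronic energy between the separate, relaxed molecules of the two sides at M06-2X/6-31G(d)//B3LYP-D3(BJ)/def2-SVP in the gas phase. Outside that comparison, ωB97M-V/def2-TZVP, which benchmarks usually find more accurate, gives this step a barrier of 10.2 kcal/mol and a reaction energy of -44.4 kcal/mol on the same geometries.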